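Notes to self, for rereading later. Structures first, and here is the step as drawn: `COC(=O)c1ccc([C:1]#[N+:8][N-:6][CH:5]=[CH2:3])cc1>>COC(=O)c1ccc([C:1]2=[N:8][N:6]=[CH:5][CH2:3]2)cc1`

Left side. C1 is the chain carbon that carries the benzene ring, and that ring has the methyl ester group para to C1. C1 is joined by a triple bond to N8, which bears the formal plus charge. N8 is joined to N6, which bears the formal minus charge. N6 carries the vinyl group: C5 is the inner carbon with one hydrogen, and C3 is the methylene end with two. So the reacting chain runs C1, N8, N6, C5, C3, with the aryl group at one terminus and the methylene end at the other.

Right side. The structure holds a five-membered ring. Around it run C1, N8, N6, C5 and C3. Both formal charges are gone. The aryl group still sits on C1, and the ester group is drawn the same on both sides. C3 still has two hydrogens and C5 still has one. Nothing is lost or added, so the two sides are isomers.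

Now the bonds, as drawn. One bond forms: C1-C3, which closes the ring. C1-N8 is drawn triple on the left and double on the right. N6-C5 rises to a double bond. C5-C3 drops to a single bond. N6-N8 is drawn single on both sides.

The step drawn here, read from left to right, is a 1,5-electrocyclisation of an N-vinyl nitrile imine.

The bond orders are of Wiberg's kind, in the IAO basis and the charges are IAO charges. The level is B3LYP-D3(BJ)/def2-SVP in the gas phase and the energies are given in electronic energy, unless something else is named; a barrier is counted from the minimum at the reactant end of the path.

Look at C1-C3, the bond that closes the ring. At 26% of the stretch of the path in which the bonds change the electronic energy at B3LYP-D3(BJ)/def2-SVP in the gas phase is 18.0 kcal/mol above the minimum at the reactant end of the path, with C1-C3 at 2.47 Å (bond order 0.26).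

Where does the transition state lie? The transition state comes at 33% of the stretch of the path in which the bonds change. And how far has the bond change come at that saddle point? Judged by how far the bond change has come at the transition state, 28% (under 40% early, over 60% late), the transition state is early; the per cent of the stretch says where it lies on the way, which is another measure.

How high is the saddle point? The calculation finds a barrier of 18.4 kcal/mol in electronic energy above the minimum at the reactant end of the path at B3LYP-D3(BJ)/def2-SVP in the gas phase. Beside it stands a barrier of 13.9 kcal/mol in electronic energy above the minimum at the reactant end of the path at ωB97M-V/def2-TZVP//B3LYP-D3(BJ)/def2-SVP in the gas phase.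

Along the path the bonds change in one stage.

Now C1-C3 once more. At 77% of the stretch of the path in which the bonds change the electronic energy at B3LYP-D3(BJ)/def2-SVP in the gas phase is 4.4 kcal/mol below the minimum at the reactant end of the path, with C1-C3 at 1.90 Å (bond order 0.83). At 77% of that stretch the path is not yet at its end: the energy there lies 33.0 kcal/mol above the minimum at the product end of the path. The step has a reaction energy in electronic energy between the minima at the two ends of the path at B3LYP-D3(BJ)/def2-SVP in the gas phase that comes to -37.4 kcal/mol. On the same geometries the more reliable ωB97M-V/def2-TZVP gives this step a reaction energy of -49.9 kcal/mol.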